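`N#Cc1ccc([C:5]([O:7][CH2:4][C:3]#[CH:9])=[CH2:8])cc1`

Two bonds define this case: a new bond C8-C9 has to form and O7-C4 has to break, in the step `N#Cc1ccc([C:5]([O:7][CH2:4][C:3]#[CH:9])=[CH2:8])cc1>>N#Cc1ccc([C:5](=[O:7])[CH2:8][CH:9]=[C:3]=[CH2:4])cc1`.

The step drawn here, read from left to right, is a propargyl Claisen-type [3,3]-sigmatropic rearrangement to an allene.

In the reactant, O7 links two carbons. On one side stands C4, a methylene carbon bonded to C3, and C3 carries a triple bond to the terminal carbon C9. On the other side stands C5, which bears a benzene ring with a cyano group para to it and a double bond to the methylene end C8. C8 and C9 share no bond in the reactant; the chain between them runs through C5, O7, C4 and C3. In the transition state these reacting atoms form a ring of six atoms.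

The product holds the same atoms in a new arrangement. C5-O7 rises to a double bond, giving a ketone, and C8-C5 drops to a single bond. C8 is now a methylene carbon between C5 and C9. C4-C3 rises to a double bond, and C3-C9, drawn triple in the reactant, is drawn double in the product, with C3 at the centre of the allene unit. The benzene ring and its cyano group are drawn alike on both sides.

That much the drawing gives; the energies and the distances along the path it leaves open. What follows is electronic energy at B3LYP-D3(BJ)/def2-SVP in the gas phase wherever nothing else is named, with each barrier counted from the minimum at the reactant end of the path. The bond orders are of Wiberg's kind, in the IAO basis and the charges are IAO charges.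

The atoms to look at are C8 and C9, which have to meet, and O7 and C4, which have to part. In the calculation, at 3% of the stretch of the path in which the bonds change the electronic energy at B3LYP-D3(BJ)/def2-SVP in the gas phase is 12.6 kcal/mol above the minimum at the reactant end of the path, with C8-C9 at 2.61 Å (bond order 0.06), O7-C4 at 1.47 Å (0.88).

Where does the transition state lie? The transition state lies at 39% of the stretch of the path in which the bonds change.

How far have the two bonds changed in bond order at that point? The two forming and breaking bonds have made 36% of their change in bond order at the transition state, on average: by that measure (under 40% early, over 60% late) it is early; where it lies on the way, in per cent of the stretch, is another measure.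

How high is this saddle point? The climb comes out as a barrier of 22.0 kcal/mol in electronic energy above the minimum at the reactant end of the path at B3LYP-D3(BJ)/def2-SVP in the gas phase. Beside it stands a barrier of 27.4 kcal/mol in electronic energy above the minimum at the reactant end of the path at ωB97M-V/def2-TZVP//B3LYP-D3(BJ)/def2-SVP in the gas phase.

Along the path the bonds change in one stage.

Then, for C8-C9 and O7-C4 again, at 49% of the stretch of the path in which the bonds change the electronic energy at B3LYP-D3(BJ)/def2-SVP in the gas phase is 20.1 kcal/mol above the minimum at the reactant end of the path, with C8-C9 at 1.92 Å (bond order 0.59), O7-C4 at 1.73 Å (0.52).

The point at 49% of that stretch is not the path's end: its energy stands 49.0 kcal/mol above the minimum at the product end of the path. The calculation gives the step a reaction energy in electronic energy between the minima at the two ends of the path at B3LYP-D3(BJ)/def2-SVP in the gas phase that comes to -28.9 kcal/mol.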